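On seeing the structures, the forecaster thought of an alkyl group handed over a three-atom bridge. What has to be known before anything is estimated? What the drawing fixes. The reactant is `[H]/[N:2]=[C:6](\N)[C:4](=C)[CH:7](C)C` and the product is `C=[C:4]=[C:6](N)[NH:2][CH:7](C)C`. C7 is the isopropyl carbon and sits on C4 in the reactant. C6 stands between C4 and N2 and carries an amino group. Between the two drawings C7-C4 breaks and C7-N2 forms. The reacting atoms C7, C4, C6 and N2 make a ring of four atoms at the saddle point.

How high did the forecaster set the climb? The forecaster reasoned that C7 would have to bridge two atoms reachable only in a narrow arrangement. It reasoned that a shift with retention at the migrating carbon would be electronically disfavoured, and that inversion would be awkward for a carbon bearing two methyl groups. The forecaster assumed that no lone pair or vacant orbital would assist, since it pictured the amino group as conjugated with N2 and not with the breaking bond. A high barrier was therefore expected.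

Where did it put C7? The forecaster expected both partial bonds to be substantially developed at the saddle point, with C7 roughly equidistant from C4 and N2. It thought that the contact to C4 should be the longer of the two, because it judged carbon-carbon bonds to be intrinsically longer. The forecaster judged that the product would lie above the reactant, and it concluded that the transition state should be central.

What does the geometry say? The calculation gives 2.23 Å for C7-N2 and 2.51 Å for C7-C4 at the transition state. Distances alone leave open how much bonding is present, and that calls for a definition: by bond order is meant the Wiberg bond order in the IAO basis, by charge the IAO charge, at B3LYP-D3(BJ)/def2-SVP on the data set's geometries. The calculation then gives C7-N2 with a bond order of 0.35 at the transition state and C7-C4 with a bond order of 0.38. The two bonds of the bridge come next, with C6-C4 with a bond order of 1.21 and C6-N2 with a bond order of 1.52. On how far each changing bond has come: C7-N2 has made 35% of its change in bond order, and C7-C4 has made 62% of its change in bond order. On the two side by side: C7-C4 is further along than C7-N2 at the transition state. On the mean: on average the two forming and breaking bonds stand at 48% of their change in bond order at the transition state. The same analysis yields a synchronicity of 0.72 at the transition state.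

Where does the charge sit in the four-atom ring? The calculation assigns C7 with a charge of 0.05 e at the transition state, C4 with a charge of -0.24 e and N2 with a charge of -0.48 e.

Now the energies, and the convention comes before them: unless something else is named, an energy here is an electronic energy at B3LYP-D3/TZVP in the gas phase, and a barrier is counted from the reactant as the data set optimised it on its own. The RGD1 data set gives the energies, at B3LYP-D3/TZVP; ours, on the set's geometries, are the bond orders and charges, at B3LYP-D3(BJ)/def2-SVP; the set assigned the saddle point to this reaction with a trained classifier, and it reports no path followed from it at a DFT level. For the forward direction the calculation gives a barrier of 94.9 kcal/mol in electronic energy at B3LYP-D3/TZVP in the gas phase (above the reactant as the data set optimised it on its own). Between the two sides it gives a reaction energy in electronic energy at B3LYP-D3/TZVP in the gas phase (between the molecules of the two sides, each as the data set optimised it on its own) that comes to 28.3 kcal/mol. For the way back it gives a 66.6 kcal/mol reverse barrier in electronic energy at B3LYP-D3/TZVP in the gas phase (above the product as the data set optimised it on its own).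

What became of each item? On the forming bond: the blind forecast of 2.05 Å for C7-N2 at the transition state came out 0.18 Å too short. On the breaking bond: the forecast of 2.15 Å for C7-C4 came out 0.36 Å too short. On the position of the saddle point: the blind forecast that the transition state would be central holds: the transition state is central. On the height: the blind forecast of 50.0 kcal/mol for the barrier in electronic energy at B3LYP-D3/TZVP in the gas phase (above the reactant as the data set optimised it on its own) came out 44.9 kcal/mol too low.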